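In this case the reaction as drawn is `Fc1cc(F)cc([C:3](=[O:5])[CH2:8][B:6]2OCCCO2)c1>>Fc1cc(F)cc([C:3]([O:5][B:6]2OCCCO2)=[CH2:8])c1`. On the left of the arrow, the methylene carbon C8 stands between B6 and the carbonyl carbon C3. B6 also carries two oxygens tied into a ring. C3 bears O5 and an aryl ring with two fluorines, each meta to C3. On the right, B6 is bonded to O5, and C8 is a methylene end on C3. The step drawn here, read from left to right, is a 1,3-shift of boron from carbon to oxygen in an alpha-boryl ketone. B6-O5 forms and B6-C8 breaks, while C8-C3 rises to a double bond and C3-O5 drops to a single bond.

One would expect O5 to attack boron less eagerly, since the two ring oxygens should donate into boron and blunt its Lewis acidity. The forecaster reasoned that this would push the barrier upward. The forecaster reasoned that the fluorinated ring should weaken O5 as a donor, yet it should also ease the negative charge developing in the saddle point; the forecaster judged these effects to offset each other. For the overall balance, the forecaster argued that gaining a stronger oxygen-boron bond should outweigh the cost of trading the carbon-oxygen double bond for a carbon-carbon one. It expected conjugation of the new double bond with the aryl ring to help further. The forecaster concluded that the step would run downhill, and it reasoned that the intrinsic preference for the ketone form would limit the gain.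

What follows is electronic energy at ωB97M-V/def2-TZVP on geometries from B3LYP-D3(BJ)/def2-SVP in the gas phase, with each barrier counted from the reactant at its lowest located minimum, wherever nothing else is named. The calculation finds a 27.3 kcal/mol barrier in electronic energy above the reactant at its lowest located minimum at ωB97M-V/def2-TZVP//B3LYP-D3(BJ)/def2-SVP in the gas phase. The blind forecast of 26.0 kcal/mol for the barrier in electronic energy above the reactant at its lowest located minimum at ωB97M-V/def2-TZVP//B3LYP-D3(BJ)/def2-SVP in the gas phase was 1.3 kcal/mol too low, which counts as a hit.

That number is one of several for the same saddle point. With zero-point energy included, the figure is a 25.6 kcal/mol barrier in electronic energy with zero-point energy above the reactant at its lowest located minimum at ωB97M-V/def2-TZVP//B3LYP-D3(BJ)/def2-SVP in the gas phase. The enthalpy counterpart is a 25.2 kcal/mol barrier in enthalpy above the reactant at its lowest located minimum at ωB97M-V/def2-TZVP//B3LYP-D3(BJ)/def2-SVP in the gas phase. The free energy of activation is the free energy of the saddle point minus that of the reactant, with enthalpy and entropy both counted. The harmonic treatment yields a 26.8 kcal/mol barrier in free energy (harmonic, 1 atm) above the reactant at its lowest located minimum at ωB97M-V/def2-TZVP//B3LYP-D3(BJ)/def2-SVP in the gas phase. Handling the low modes after Grimme brings a 26.2 kcal/mol barrier in free energy (low modes after Grimme, 1 atm) above the reactant at its lowest located minimum at ωB97M-V/def2-TZVP//B3LYP-D3(BJ)/def2-SVP in the gas phase. A change of standard state gives a 26.8 kcal/mol barrier in free energy (harmonic, 1 M) above the reactant at its lowest located minimum at ωB97M-V/def2-TZVP//B3LYP-D3(BJ)/def2-SVP in the gas phase. The same change with the Grimme treatment gives a 26.2 kcal/mol barrier in free energy (low modes after Grimme, 1 M) above the reactant at its lowest located minimum at ωB97M-V/def2-TZVP//B3LYP-D3(BJ)/def2-SVP in the gas phase.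

The method can be varied as well, while the structures stay as they are. Level after level on the same structures (the saddle point and the minima on both sides, from B3LYP-D3(BJ)/def2-SVP), the barrier in electronic energy above the reactant at its lowest located minimum in the gas phase reads 28.7 kcal/mol at B3LYP-D3(BJ)/def2-SVP, 30.0 kcal/mol at B3LYP-D3(BJ)/def2-TZVP, 26.0 kcal/mol at PBE0-D3(BJ)/def2-SVP and 27.3 kcal/mol at ωB97M-V/def2-TZVP. Turning to the basis set, with B3LYP-D3(BJ)/def2-SVP as the reference, B3LYP-D3(BJ)/def2-TZVP//B3LYP-D3(BJ)/def2-SVP gives a barrier, counted from the reactant at its lowest located minimum, that is 1.3 kcal/mol higher, in electronic energy in the gas phase. Turning to the functional, with B3LYP-D3(BJ)/def2-SVP as the reference, PBE0-D3(BJ)/def2-SVP//B3LYP-D3(BJ)/def2-SVP gives a barrier, counted from the reactant at its lowest located minimum, that is 2.7 kcal/mol lower, in electronic energy in the gas phase.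

The path ends at the product `C=C(OB1OCCCO1)c1cc(F)cc(F)c1`. The step has a reaction energy of -9.6 kcal/mol in electronic energy between the minima at the two ends of the path at ωB97M-V/def2-TZVP//B3LYP-D3(BJ)/def2-SVP in the gas phase. The geometry's own method gives a reaction energy of -10.6 kcal/mol in electronic energy between the minima at the two ends of the path at B3LYP-D3(BJ)/def2-SVP in the gas phase. The separate species show a reaction energy of -9.6 kcal/mol in electronic energy between the reactant and the product, each at its lowest located minimum at ωB97M-V/def2-TZVP//B3LYP-D3(BJ)/def2-SVP in the gas phase. On the balance of the two ends, the blind forecast of -8.0 kcal/mol for the reaction energy in electronic energy between the reactant and the product, each at its lowest located minimum at ωB97M-V/def2-TZVP//B3LYP-D3(BJ)/def2-SVP in the gas phase was 1.6 kcal/mol too high, which counts as a hit.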